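Question: for the step `C[C:5]([C:4](O)=[O:7])=[CH2:2].[H]/N=[CH:10]/[NH2:3]>>C[CH:5]1[C:4](O)([OH:7])[CH2:2]1.N=[C:10]=[NH:3]`, where partner A is `[H]/N=[CH:10]/[NH2:3]`, which bears N3, H3, C10 and H10, and partner B is `[CH2:2]=[C:5](C)[C:4](=[O:7])O`, which bears C2, C4, C5 and O7, how high is the barrier and what does the transition state look like?

The forecaster thought that three costly events would have to run at once. On the drawn structures, H10 passes from C10 to C5, H3 passes from N3 to O7, and C4 closes onto C2, so that C2, C4 and C5 make a three-membered ring. C4-O7 drops to a single bond, C5-C2 drops to a single bond, and N3-C10 rises to a double bond. O7 ends as a hydroxyl group on C4, beside the one already there.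

The forecaster reasoned that the shift of H10 between two carbons would be a hydride-like transfer with a poor and bent geometry. It reasoned that the proton shift to O7 would have to be coupled to that transfer through the same ring-like arrangement. The forecaster argued that the product would carry the full burden of a three-membered ring and would lose the carbonyl double bond. It judged that the partner giving up both hydrogens would end less stable than it began. The forecaster concluded that the whole step should be strongly uphill. It inferred a figure for the barrier from these costs. The forecaster reasoned that such a step should have a late transition state that looks more like the product than the reactant complex. The forecaster expected C4-C2 at that point to be clearly shorter than the separation of these atoms in the reactant and longer than a finished carbon-carbon bond. The forecaster expected the transfer of H3 to O7 to have gone a long way.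

Now to the calculation. There, the path runs in one stage. At the transition state the reacting atoms form a ring of eight atoms.

The ring closure ends at a C4-C2 distance of 1.51 Å at the product end of the path, and the optimised saddle point has a C4-C2 distance of 2.09 Å at the transition state. The forecast of 2.05 Å for C4-C2 was 0.04 Å too short, which counts as a hit.

The finished product has an O7-H3 distance of 0.97 Å at the product end of the path, and the saddle point has an O7-H3 distance of 1.11 Å at the transition state. The forecast of 1.25 Å for O7-H3 was 0.14 Å too long.

For the remaining transfers, the computed structure shows a C5-H10 distance of 1.23 Å, a C10-H10 distance of 1.59 Å and an N3-H3 distance of 1.41 Å.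

How far have the bonds come? Here the charges are IAO charges and the bond orders are of Wiberg's kind, in the IAO basis, at B3LYP-D3(BJ)/def2-SVP. C4-C2 has made 35% of its change in bond order at the transition state, and O7-H3 has made 63% of its change in bond order. For the hydrogen leaving C10, C10-H10 has made 73% of its change in bond order. Of the bonds whose order changes, the saddle point has a C4-O7 bond order of 1.30, a C5-C2 bond order of 1.15 and an N3-C10 bond order of 1.59. The several forming and breaking bonds have made 61% of their change in bond order on average, and the structure has a synchronicity of 0.89 at the transition state. On the position of the saddle point: the blind forecast that the transition state would be late holds: the transition state is late.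

Which frontier orbitals face each other? The gap from the HOMO of partner A to the LUMO of partner B at B3LYP-D3(BJ)/def2-SVP, 5.1 eV, is smaller than the gap from the HOMO of partner B to the LUMO of partner A at B3LYP-D3(BJ)/def2-SVP, 8.5 eV. Which way does charge move? Partner A has given up 0.25 e of charge at the transition state, and partner B has taken up 0.25 e of charge at the transition state.

What does all this cost? Throughout, energies are given in electronic energy at ωB97M-V/def2-TZVP//B3LYP-D3(BJ)/def2-SVP in the gas phase, unless something else is named, and a barrier is counted from the complex of the two partners. Bending the two partners into their saddle-point shapes comes first: the electronic distortion energy of partner A at B3LYP-D3(BJ)/def2-SVP in the gas phase, 97.6 kcal/mol, is larger than that of partner B, 56.1 kcal/mol. Against that stands an electronic interaction energy of -73.9 kcal/mol between the two distorted partners at the transition state at B3LYP-D3(BJ)/def2-SVP in the gas phase. The step ends with a 36.1 kcal/mol reaction energy in electronic energy between the minima at the two ends of the path at ωB97M-V/def2-TZVP//B3LYP-D3(BJ)/def2-SVP in the gas phase. A first figure for the climb is a 79.9 kcal/mol barrier in electronic energy above the separated molecules at B3LYP-D3(BJ)/def2-SVP in the gas phase. The main figure of the calculation is a 98.9 kcal/mol barrier in electronic energy above the complex of the two partners at ωB97M-V/def2-TZVP//B3LYP-D3(BJ)/def2-SVP in the gas phase. The blind forecast of 63.0 kcal/mol for the barrier in electronic energy above the complex of the two partners at ωB97M-V/def2-TZVP//B3LYP-D3(BJ)/def2-SVP in the gas phase was 35.9 kcal/mol too low.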